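`C[CH2:8][C@@H:3](C(F)(F)F)[O:2][C:1](C)=[O:9]`

Bonds to make and break here, H8-O9 to make, H8-C8 and C3-O2 to break, read straight off the reaction: `C[CH2:8][C@@H:3](C(F)(F)F)[O:2][C:1](C)=[O:9]>>C/[CH:8]=[CH:3]\C(F)(F)F.C[C:1](=[O:2])[OH:9]`. As drawn, from left to right, this step is an ester pyrolysis (syn elimination of an acid from a carboxylic or carbonic ester).

The reactant `C[CH2:8][C@H:3]([O:2][C:1](C)=[O:9])C(F)(F)F` is an acetate ester with one stereocentre, C3. C3 carries four different things: a hydrogen, the trifluoromethyl group, the ester oxygen O2 and the carbon C8. The neighbours of C8 are C3, a methyl group and two hydrogens, and H8 is one of those two. On the acyl side, O2 is joined to the carbonyl carbon C1, C1 carries a methyl group, and O9 is the carbonyl oxygen, double-bonded to C1.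

Now the changes. H8 leaves C8 and ends on O9: H8-C8 breaks and H8-O9 forms. The link between the ester oxygen and the carbon chain goes as well: C3-O2 breaks. C8-C3 rises to a double bond. O2-C1 rises to a double bond and C1-O9 drops to a single bond, so the two oxygens trade roles at C1. At the saddle point the reacting atoms form a ring of six atoms: C8, C3, O2, C1, O9 and H8.

Two molecules come out. One is the alkene `C/[CH:8]=[CH:3]\C(F)(F)F`, its new double bond joining C8, with its methyl group and one hydrogen, to C3, with its trifluoromethyl group and one hydrogen; as drawn, those two groups are cis. The other is acetic acid, `C[C:1](=[O:2])[OH:9]`, with O2 as its carbonyl oxygen and a new hydroxyl group at O9.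

On geometries from B3LYP-D3(BJ)/def2-SVP throughout: electronic energies in the gas phase, with barriers from the reactant at its lowest located minimum. At B3LYP/def2-SVP this step's barrier is 52.7 kcal/mol, at B3LYP-D3(BJ)/def2-SVP 51.8 kcal/mol: a move by -0.9 kcal/mol. The 151 steps of its class computed alike show -0.2 kcal/mol in the median for that change, eight of ten between -1.1 kcal/mol and +0.7 kcal/mol: this step lies inside that span. A small median move, -0.2 kcal/mol: what counts on a next step of this class computed alike is the allowance, 0.9 kcal/mol around the barrier at B3LYP/def2-SVP with the median added: it held in eight of ten or more of these steps. This step's own sum, 52.5 kcal/mol, misses its barrier at B3LYP-D3(BJ)/def2-SVP by 0.7 kcal/mol: within the allowance; taken as it is, the barrier at B3LYP/def2-SVP misses that at B3LYP-D3(BJ)/def2-SVP by 0.9 kcal/mol; this step is itself among the 151 steps counted.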